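Notes to self: one class, two members. The 3-nitrophenyl member: `C[C:8]([CH3:10])=[CH:3][CH-:9][N+:7]#[C:6]c1cccc([N+](=O)[O-])c1>>C[C:8](=[CH2:10])/[CH:3]=[CH:9]\[N:7]=[CH:6]\c1cccc([N+](=O)[O-])c1`. The cyano member: `C[C:8]([CH3:10])=[CH:3][CH-:9][N+:7]#[C:6]C#N>>C[C:8](=[CH2:10])/[CH:3]=[CH:9]\[N:7]=[CH:6]\C#N`. The two reactions shown share their class: either one, taken from left to right as drawn, is a [1,6] shift of hydrogen from a methyl group, cis to the dipole on the far carbon of the vinyl group, to the nitrile carbon of a C-vinyl nitrile ylide, giving a 2-azatriene.

Shared by both members: the six-atom chain C10, C8, C3, C9, N7, C6, and every change of bonds along it. On the left-hand side of each reaction, C8 holds two methyl groups, one of them C10, which carries H10. C8 is double-bonded to C3, and C3 is single-bonded to C9. C9 bears the formal minus charge and is bonded to N7, which bears the formal plus charge. N7 is triple-bonded to C6. On the right-hand side the chain carries no formal charges. New there: H10-C6. Gone: H10-C10. C10-C8 rises to a double bond, C3-C9 rises to a double bond, and C8-C3 drops to a single bond. The triple bond between nitrogen and carbon is drawn as a double bond on the right.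

The one group changed stands on C6: the 3-nitrophenyl group in one member, the cyano group in the other. On both sides it is bonded straight to C6, an atom whose bonds change, at the opposite end of the chain from C10. On the right-hand side it shares C6 with the former H10. In the 3-nitrophenyl member a ring carbon is what touches C6, and the nitro group sits further off, at the meta position of the ring. In the cyano member the group's carbon touches C6, with its nitrogen at the far end of the group.

At neither level is a structure relaxed again: reactants and products stand as optimised at B3LYP-D3(BJ)/def2-SVP; the reaction energies compared are electronic ones, for the gas phase; for both members the reaction energy is taken between the reactant and the product, each at its lowest located minimum, right-hand side less left-hand side; lower means further towards the negative; at 1.0 kcal/mol or less apart, two reaction energies are too close to call.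

The 3-nitrophenyl member's reaction energy at M06-2X/def2-TZVP amounts to -26.8 kcal/mol, the cyano member's to -24.0 kcal/mol; the difference comes to 2.8 kcal/mol, and the lower value belongs to the 3-nitrophenyl member.

For the reaction energy at ωB97M-V/def2-TZVP the calculation returns -27.5 kcal/mol for the 3-nitrophenyl member and -24.8 kcal/mol for the cyano member; the difference comes to 2.7 kcal/mol, and the lower value belongs to the 3-nitrophenyl member.

The cyano member's reaction energy less the 3-nitrophenyl member's equals the energy of an exchange on paper, in which the cyano member's reaction runs forwards and the 3-nitrophenyl member's backwards.

From M06-2X/def2-TZVP to ωB97M-V/def2-TZVP, -0.7 kcal/mol is the shift of the 3-nitrophenyl member's reaction energy and -0.8 kcal/mol that of the cyano member's; with its sign, the difference is +2.8 kcal/mol before and +2.7 kcal/mol after the change, 0.1 kcal/mol apart.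

For 123 counted pairs from 113 reactions of the class, a reaction energy shifts by 1.0 kcal/mol in the median, a difference by 0.4 kcal/mol (sizes only); eight in ten differences change by 0.6 kcal/mol at most; a lower member can be named at M06-2X/def2-TZVP in 85 pairs: at ωB97M-V/def2-TZVP the same member is lower in 70, the other in none, and the call is too close in 15; the pairs counted for the class include this pair.

On a further pair from this class, the difference at M06-2X/def2-TZVP serves as the estimate at ωB97M-V/def2-TZVP, to within 0.6 kcal/mol eight times out of ten; of the 85 ranked pairs the ranking survives in 70; a difference changes by 0.4 kcal/mol in the median, a reaction energy on its own shifts by 1.0 kcal/mol: at least twice as much; the accuracy of either level is not what these counts test.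

Held against that rule, this pair's difference changes by 0.1 kcal/mol, within the rule's 0.6 kcal/mol; the 3-nitrophenyl member stays the lower member, at M06-2X/def2-TZVP and at ωB97M-V/def2-TZVP.

How often such an estimate holds was counted on some computed cases of the class; for further cases it may hold less often.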